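In `C=[C:5]([NH:7]C)[CH2:9]OC>>C=[C:5]([NH2+:7]C)[CH-:9]OC` the bond N7-H9 forms and the bond C9-H9 breaks. Sorted by what happens to the bonds, this step stands with steps that start from one molecule, from two public data sets, recomputed at one level, in which likewise a hydrogen-nitrogen bond forms and a carbon-hydrogen bond breaks. In the steps of one class the same bonds change and the same ones share an atom; the members have at most 9 non-hydrogen atoms. The reactant is an uncharged open chain of seven non-hydrogen atoms, an enamine and also a methyl ether, and everything in it is arranged around C5. This carbon carries no hydrogen; it has three neighbours: a terminal methylene carbon joined to it by a double bond, the nitrogen N7, and the carbon C9. N7 is a secondary amine nitrogen with a methyl group and a single hydrogen of its own. C9 is a saturated carbon with two hydrogens, H9 being one of them, and a methoxy group, whose oxygen links it to the second methyl group of the molecule. N7 and C9 have no bond to each other, and C5 stands between them, so H9 starts on one neighbour of C5 and ends on the other. At the saddle point the reacting atoms N7, C5, C9 and H9 form a ring of four atoms. In the product, N7 now bears a second hydrogen and a formal positive charge, while C9 is left with one hydrogen and bears a formal negative charge; the two charges cancel over the molecule. One level throughout, B3LYP-D3(BJ)/def2-SVP, geometries and harmonic frequencies included; 298.15 K, an ideal gas at 1 atm; in this class one molecule passes through the saddle point; each barrier is taken from the minimum at the reactant end of the path. Three terms lead from the electronic barrier to the free energy of activation: zero-point energy, thermal enthalpy, and minus the temperature times the entropy, each as a change. This step has an electronic barrier of 74.9 kcal/mol; in free energy it stands at 71.6 kcal/mol: a correction of -3.3 kcal/mol. In the 197 steps counted for this class the median correction is -3.7 kcal/mol, four in five from -4.4 kcal/mol to -3.0 kcal/mol; this step's correction lies inside that range. For a further step of the class: its electronic barrier less 3.7 kcal/mol, margin 0.7 kcal/mol: enough in at least four of five counted steps. 74.9 kcal/mol less 3.7 kcal/mol leaves 71.2 kcal/mol; computed: 71.6 kcal/mol; the gap, 0.4 kcal/mol, lies inside the margin.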